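`CO/[CH:4]=[CH:6]/C#N.C[C:9](=[O:7])[O:2][OH:1]`

Bonds to make and break, by label: C4-O1, C6-O1 and H1-O7 form, O1-H1 and O1-O2 break, in `CO/[CH:4]=[CH:6]/C#N.C[C:9](=[O:7])[O:2][OH:1]>>CO[C@H:4]1[C@H:6](C#N)[O:1]1.C[C:9]([OH:7])=[O:2]`. The step drawn here, read from left to right, is an epoxidation of an alkene by a peracid (the Prilezhaev reaction).

Start with the alkene. Its double bond joins C4 and C6. C4 carries a methoxy group and one hydrogen, C6 carries a cyano group and one hydrogen, and the two groups are drawn trans across the double bond. The methoxy group and the cyano group stay as drawn through the whole step.

The other molecule is peracetic acid. Reading along its chain: a methyl group on C9, the carbonyl oxygen O7 double-bonded to C9, then O2 singly bonded to C9, then O1 on O2, and H1 on O1. O1 is the end oxygen of the chain, the one that carries the hydrogen.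

Now the changes. O1 gives up both of its bonds in the peracid, O1-O2 and O1-H1, and takes C4 and C6 as its new partners. C4-C6 drops to a single bond. H1 ends up on O7, and C9-O7 drops to a single bond. O2-C9 rises to a double bond.

The new ring has three members, C4, C6 and O1, with the methoxy group and a hydrogen on C4 and the cyano group and a hydrogen on C6, both carbons drawn as stereocentres. The other product is acetic acid, with O7 as its hydroxyl oxygen and O2 as its carbonyl oxygen.

Both barriers are electronic energies in the gas phase, counted from the separated molecules, on geometries from B3LYP-D3(BJ)/def2-SVP. At M06-2X/def2-TZVP this step's barrier is 32.4 kcal/mol, at ωB97M-V/def2-TZVP 28.8 kcal/mol: a move by -3.6 kcal/mol. For that change the class's median is -3.9 kcal/mol over 149 steps computed alike; eight of ten lie between -4.4 kcal/mol and -3.1 kcal/mol; this step lies inside that span. Add the class's median to a barrier at M06-2X/def2-TZVP: in eight of ten or more of these steps the sum lay within 0.8 kcal/mol of the barrier at ωB97M-V/def2-TZVP; on a next step of the class allow for as much. For this step the sum is 28.5 kcal/mol and the barrier at ωB97M-V/def2-TZVP 28.8 kcal/mol: 0.3 kcal/mol apart, within the allowance.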